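Start with the frontier orbitals of the two molecules in this step: `C[C:6]#[N+:9][N-:1]c1ccc(F)cc1.CN(C)[C:3]#[N:2]>>CN(C)[c:3]1[n:1](-c2ccc(F)cc2)[n:9][c:6](C)[n:2]1`. Partner A is `C[C:6]#[N+:9][N-:1]c1ccc(F)cc1`, which bears N1, C6 and N9, and partner B is `CN(C)[C:3]#[N:2]`, which bears N2 and C3. The calculation places the HOMO of partner A at -5.4 eV at B3LYP-D3(BJ)/def2-SVP, with the LUMO of partner A at -1.0 eV at B3LYP-D3(BJ)/def2-SVP. Its counterpart has the HOMO of partner B at -6.6 eV at B3LYP-D3(BJ)/def2-SVP and the LUMO of partner B at 1.0 eV at B3LYP-D3(BJ)/def2-SVP.

Which pairing of filled and empty orbitals lies closer? The gap from the HOMO of partner A to the LUMO of partner B at B3LYP-D3(BJ)/def2-SVP, 6.4 eV, is larger than the gap from the HOMO of partner B to the LUMO of partner A at B3LYP-D3(BJ)/def2-SVP, 5.6 eV.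

The step drawn here, read from left to right, is a 1,3-dipolar cycloaddition of a nitrile imine to a cyano group.

What has to happen in the drawn structures? Two bonds form, C6-N2 and N1-C3. The drawn product has a five-membered ring holding three nitrogen atoms. A methyl group stands on C6, a fluorophenyl ring on N1 and a dimethylamino group on C3. Do the two new bonds grow at one pace, and how far along are they when the top of the path is reached?

The optimised saddle point has C6-N2 at 1.96 Å and N1-C3 at 2.65 Å at the transition state. At the other end of the path, the structure has a C6-N2 distance of 1.37 Å at the product end of the path and an N1-C3 distance of 1.37 Å.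

How far has each bond come in electronic terms? The bond orders are of Wiberg's kind, in the IAO basis and the charges are IAO charges, at B3LYP-D3(BJ)/def2-SVP. The saddle point carries a C6-N2 bond order of 0.35 at the transition state and an N1-C3 bond order of 0.09. C6-N2 stands at 28% of its change in bond order, and N1-C3 stands at 8% of its change in bond order. Along the path C6-N2 changes before N1-C3.

What of the triple bonds drawn in the two molecules, C6-N9 and N2-C3? Here the saddle point carries a C6-N9 bond order of 2.07 at the transition state and an N2-C3 bond order of 2.51.

Where on the path does this point lie? The saddle point is early, and the path runs in two stages through a single transition state, with no minimum between them.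

Which way has charge moved by then? Partner B has given up 0.16 e of charge at the transition state, and partner A has taken up 0.16 e of charge at the transition state.

What does it cost to bend each molecule into shape, and what comes back? Unless something else is named, an energy here is a free energy (harmonic, 1 M) at ωB97X-D/def2-TZVP on geometries from B3LYP-D3(BJ)/def2-SVP in the gas phase and a barrier is counted from the complex of the two partners. For the bending alone, the electronic distortion energy of partner B at B3LYP-D3(BJ)/def2-SVP in the gas phase, 1.6 kcal/mol, is smaller than that of partner A, 18.1 kcal/mol. Set against that cost stands an electronic interaction energy of -20.4 kcal/mol between the two distorted partners at the transition state at B3LYP-D3(BJ)/def2-SVP in the gas phase.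

How high is the climb itself? The calculation gives a 16.9 kcal/mol barrier at ωB97X-D/def2-TZVP//B3LYP-D3(BJ)/def2-SVP in the gas phase, in free energy (harmonic, 1 M), above the complex of the two partners.

And where does the step end? Its end point lies at a -64.9 kcal/mol reaction energy at ωB97X-D/def2-TZVP//B3LYP-D3(BJ)/def2-SVP in the gas phase, in free energy (harmonic, 1 M), between the minima at the two ends of the path.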